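`[cH:3]1[cH:11][n:4][n:2][cH:7][n:8]1.[CH2:1]=[CH2:6]>>[CH:3]1=[N:8][C@@H:7]2[N:2]=[N:4][C@H:11]1[CH2:1][CH2:6]2`

`[cH:3]1[cH:11][n:4][n:2][cH:7][n:8]1.C1CC1[CH:6]=[CH2:1]>>C1CC1[C@H:6]1[C@H:7]2[N:2]=[N:4][C@H:11]([CH:3]=[N:8]2)[CH2:1]1`

Each of the two reactions drawn here, read from left to right, is a Diels-Alder reaction of an azine with an alkene or allene.

Both reactions start from the same triazine, a six-membered ring of three carbon and three nitrogen atoms, read round as C3, C11, N4, N2, C7, N8. In it, N4 and N2 are neighbours, and N8 stands alone between C3 and C7. In both, an alkene adds across the ring carbons C7 and C11, which lie opposite each other: C11-C1 forms and C7-C6 forms. No bond breaks. C1-C6 drops to a single bond, as do C11-N4, N2-C7, C3-C11 and C7-N8, while N4-N2 and C3-N8 each rise to a double bond. The hydrogen member takes ethene as its partner, with two methylene ends. The cyclopropyl member takes vinylcyclopropane, in which C1 is a methylene end and C6 bears a three-membered carbon ring. This cyclopropyl group is the one change: it takes the place of a hydrogen on C6, an atom that gains a bond. Each product is a bicycle with C7 and C11 as bridgeheads, linked by three two-atom bridges. The N4-N2 and C3-N8 bridges each carry a double bond, and the C1-C6 bridge is saturated; in the cyclopropyl member's product, the group stands on this bridge, next to C7.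

A barrier means, for both members, the height above the separated molecules; the kind of energy and the medium stay the same throughout: electronic energy, in the gas phase; the geometries come from B3LYP-D3(BJ)/def2-SVP for both levels; which barrier is the lower is said only for gaps over 1.0 kcal/mol.

At B3LYP-D3(BJ)/def2-SVP, the hydrogen member has a barrier of 14.9 kcal/mol and the cyclopropyl member one of 16.2 kcal/mol; the hydrogen member's is the lower by 1.3 kcal/mol.

The hydrogen member's barrier stands at 17.8 kcal/mol and the cyclopropyl member's at 19.7 kcal/mol at B3LYP-D3(BJ)/def2-TZVP; between the two lies a gap of 1.9 kcal/mol, the hydrogen member being the lower.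

Set against B3LYP-D3(BJ)/def2-SVP, B3LYP-D3(BJ)/def2-TZVP moves the hydrogen member's barrier by +2.9 kcal/mol and the cyclopropyl member's by +3.5 kcal/mol; the cyclopropyl member's barrier less the hydrogen member's makes a gap of +1.3 kcal/mol before the change and of +1.9 kcal/mol after, a move of 0.6 kcal/mol.

For the 319 pairs counted in this class, which 277 reactions make up, the same change of level moves a barrier by 4.3 kcal/mol in the median and a pair's gap by 0.7 kcal/mol, sizes without sign; eight of ten gaps move by 1.4 kcal/mol or less; 193 of the pairs have a gap that is called at B3LYP-D3(BJ)/def2-SVP: at B3LYP-D3(BJ)/def2-TZVP the order is kept in 151 of these, turned round in none and too close to call in 42; this pair is one of those counted.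

If a further pair of this class is in question, carry the gap over from B3LYP-D3(BJ)/def2-SVP to B3LYP-D3(BJ)/def2-TZVP unchanged and allow 1.4 kcal/mol, which covers eight cases of ten; the barriers themselves move at least twice as far: 4.3 kcal/mol in the median against 0.7 kcal/mol; these numbers are on the change of level alone, not on how true either level is.

With 0.6 kcal/mol, the move of this pair's gap lies within the allowance of 1.4 kcal/mol; the pair's order holds: the hydrogen member has the lower barrier at B3LYP-D3(BJ)/def2-SVP and at B3LYP-D3(BJ)/def2-TZVP.

How often such an estimate holds was counted on some computed cases of the class; for further cases it may hold less often.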